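Student: If I quote a barrier for this fragmentation, how does the number depend on the level at which it is evaluated?

Tutor: Begin with the bonds. In `O=[C:5](O)[C:6](O)(O)[CH2:4][NH2:8]` the bond C6-C5 breaks and the bond C4-N8 breaks, while the bond C5-N8 forms. C6-C4, drawn single in the reactant, rises to a double bond in the product. Read the atoms off the drawing: C6 is the carbon that bears two hydroxyl groups, C5 is the carbon of the acid group attached to it, C4 is the methylene carbon on the other side of C6, and N8 is the amino nitrogen on C4. The amino group leaves its methylene carbon and ends up on the acid carbon, and that acid carbon in turn leaves C6. What remains of the chain is `[CH2:4]=[C:6](O)O`, and the piece that departs is `[NH2:8][C:5](=O)O`. At the saddle point the reacting atoms C4, C6, C5 and N8 form a ring of four atoms.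

Now your question needs an energy, and with it a convention: unless something else is named, an energy here is an electronic energy at B3LYP-D3(BJ)/def2-SVP in the gas phase, and a barrier is counted from the minimum at the reactant end of the path. The saddle point and the minima on both sides of it were optimised at that level, and each other level is a single point on those structures. Three things are open. What does leaving out the D3(BJ) term do to the barrier? What does the step to the M06-2X level do? What does the step to the ωB97M-V level do?

Take the shifts in that order. For the level closest in name to the geometry's own, in electronic energy in the gas phase, the change from B3LYP-D3(BJ)/def2-SVP to B3LYP/def2-SVP//B3LYP-D3(BJ)/def2-SVP moves the barrier, counted from the minimum at the reactant end of the path, by 0.3 kcal/mol, which counts as about the same. Next comes the second of the three, where in electronic energy in the gas phase, the change from B3LYP-D3(BJ)/def2-SVP to M06-2X/def2-TZVP//B3LYP-D3(BJ)/def2-SVP raises the barrier, counted from the minimum at the reactant end of the path, by 5.1 kcal/mol. For the third, in electronic energy in the gas phase, the change from B3LYP-D3(BJ)/def2-SVP to ωB97M-V/def2-TZVP//B3LYP-D3(BJ)/def2-SVP raises the barrier, counted from the minimum at the reactant end of the path, by 4.5 kcal/mol.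

With the shifts in hand, the barriers themselves can be set side by side in the same order: keeping the structures of the saddle point and of the minima on both sides as B3LYP-D3(BJ)/def2-SVP gave them, the barrier in electronic energy above the minimum at the reactant end of the path in the gas phase is 66.0 kcal/mol at B3LYP-D3(BJ)/def2-SVP, 66.3 kcal/mol at B3LYP/def2-SVP, 71.1 kcal/mol at M06-2X/def2-TZVP and 70.4 kcal/mol at ωB97M-V/def2-TZVP.

You also asked, a moment ago, where the products lie relative to the reactant, so here are the reaction energies, level by level. The geometry's own level yields a reaction energy in electronic energy between the minima at the two ends of the path at B3LYP-D3(BJ)/def2-SVP in the gas phase that comes to -12.6 kcal/mol. The single point that omits the D3(BJ) term has a reaction energy in electronic energy between the minima at the two ends of the path at B3LYP/def2-SVP//B3LYP-D3(BJ)/def2-SVP in the gas phase that comes to -14.7 kcal/mol. Then comes a reaction energy in electronic energy between the minima at the two ends of the path at M06-2X/def2-TZVP//B3LYP-D3(BJ)/def2-SVP in the gas phase that comes to -7.7 kcal/mol. The last single point delivers a reaction energy in electronic energy between the minima at the two ends of the path at ωB97M-V/def2-TZVP//B3LYP-D3(BJ)/def2-SVP in the gas phase that comes to -7.0 kcal/mol.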